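`CCS/[CH:8]=[CH:5]/[CH:2]=[CH2:7].C[N:6]=[O:4]`

Six atoms carry every change in this step: C7, C2, C5 and C8 of the diene `CCS/[CH:8]=[CH:5]/[CH:2]=[CH2:7]`, and N6 and O4 of its partner `C[N:6]=[O:4]`. At the saddle point these reacting atoms form a ring of six, and its shape is endo.

What do the drawn structures demand? Two bonds form: C7-N6 forms at the methylene end of the diene, and C8-O4 forms at the carbon that bears the ethylthio group. Inside the diene, C7-C2 drops to a single bond and C5-C8 drops to a single bond, while C2-C5 rises to a double bond. In the partner, N6-O4 drops to a single bond. The outcome is `CCS[C@@H:8]1[CH:5]=[CH:2][CH2:7][N:6](C)[O:4]1`, where nitrogen and oxygen are neighbours in the new heterocycle and C8 has become a stereocentre.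

Where do the geometries come from? The saddle point and the minima on both sides of it were optimised at B3LYP-D3(BJ)/def2-SVP in the gas phase. Each further level is a single point on those structures.

How high is the barrier, and how does the number depend on the level that is named with it? A convention is needed before any energy: energies are given in electronic energy at B3LYP-D3(BJ)/def2-SVP in the gas phase, unless something else is named, and a barrier is counted from the separated molecules.

What does another basis set do while the rest of the method is kept? For the Pople-type set, in electronic energy in the gas phase, the change from B3LYP-D3(BJ)/def2-SVP to B3LYP-D3(BJ)/6-31G(d)//B3LYP-D3(BJ)/def2-SVP moves the barrier, counted from the separated molecules, by 0.1 kcal/mol, which counts as about the same. For the triple-zeta set, in electronic energy in the gas phase, the change from B3LYP-D3(BJ)/def2-SVP to B3LYP-D3(BJ)/def2-TZVP//B3LYP-D3(BJ)/def2-SVP raises the barrier, counted from the separated molecules, by 4.5 kcal/mol.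

What happens when both parts of the level's name are exchanged? Here, in electronic energy in the gas phase, the change from B3LYP-D3(BJ)/def2-SVP to M06-2X/6-311+G(d,p)//B3LYP-D3(BJ)/def2-SVP raises the barrier, counted from the separated molecules, by 7.7 kcal/mol.

Which barriers stand behind these shifts? Taken in the same order of levels, the barrier in electronic energy above the separated molecules in the gas phase, always with the saddle point and the minima on both sides as optimised at B3LYP-D3(BJ)/def2-SVP, comes to 0.6 kcal/mol at B3LYP-D3(BJ)/def2-SVP, 0.8 kcal/mol at B3LYP-D3(BJ)/6-31G(d), 5.1 kcal/mol at B3LYP-D3(BJ)/def2-TZVP and 8.3 kcal/mol at M06-2X/6-311+G(d,p).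

What does the step give back once the ring is closed? At the geometry's own level the calculation finds a reaction energy in electronic energy between the separate, relaxed molecules of the two sides at B3LYP-D3(BJ)/def2-SVP in the gas phase that comes to -36.2 kcal/mol. The Pople-type set yields a reaction energy in electronic energy between the separate, relaxed molecules of the two sides at B3LYP-D3(BJ)/6-31G(d)//B3LYP-D3(BJ)/def2-SVP in the gas phase that comes to -35.6 kcal/mol. With the triple-zeta set comes a reaction energy in electronic energy between the separate, relaxed molecules of the two sides at B3LYP-D3(BJ)/def2-TZVP//B3LYP-D3(BJ)/def2-SVP in the gas phase that comes to -28.0 kcal/mol. The remaining level has a reaction energy in electronic energy between the separate, relaxed molecules of the two sides at M06-2X/6-311+G(d,p)//B3LYP-D3(BJ)/def2-SVP in the gas phase that comes to -37.9 kcal/mol.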